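`C[c:9]1[n:6][n:4][cH:5][n:2][n:11]1.O=C/[CH:1]=[CH:8]/C(F)(F)F`

A methyl group on C9, a hydrogen on C5, a formyl group on C1 and a trifluoromethyl group on C8 are what the structures place at the reacting carbons of `C[c:9]1[n:6][n:4][cH:5][n:2][n:11]1.O=C/[CH:1]=[CH:8]/C(F)(F)F>>C[C@:9]12[N:6]=[N:4][C@H:5]([N:2]=[N:11]1)[C@H:8](C(F)(F)F)[C@H:1]2C=O`. The step drawn here, read from left to right, is a Diels-Alder reaction of an azine with an alkene.

The azine is a six-membered ring of four nitrogen atoms and two carbon atoms, with its atoms in the sequence C9, N6, N4, C5, N2, N11. C9 and C5 stand opposite each other in that ring, each between two nitrogen atoms: N6 and N11 flank C9, N4 and N2 flank C5. N6-N4 and N11-N2 are the two ring bonds between nitrogen atoms. In the alkene, C1 and C8 each bear one hydrogen, and the formyl and trifluoromethyl groups are drawn trans across the double bond. Neither molecule carries a formal charge.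

Two bonds form, each from a ring carbon of the azine to an alkene carbon. C9-C1 joins the carbon with the methyl group to the carbon with the formyl group, and C5-C8 joins the ring carbon with the hydrogen to the carbon with the trifluoromethyl group. No bond breaks in the step as drawn. C1-C8 drops to a single bond. In the azine ring, C9-N6, C9-N11, N4-C5 and N2-C5 each drop to a single bond, while N6-N4 and N11-N2 each rise to a double bond. The product is a bicycle with C9 and C5 as its bridgeheads, joined by three bridges of two atoms each: N6-N4, N11-N2 and C1-C8. C9 now bears its methyl group and three ring bonds, C5 its hydrogen and three ring bonds.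

Electronic energies in the gas phase, barriers from the separated molecules; both levels on geometries from B3LYP-D3(BJ)/def2-SVP. 10.8 kcal/mol at B3LYP-D3(BJ)/def2-SVP, 16.3 kcal/mol at B3LYP-D3(BJ)/def2-TZVP: this step's barrier moves by +5.5 kcal/mol between the two. The 221 steps of its class computed alike show +4.3 kcal/mol in the median for that change, eight of ten between +3.6 kcal/mol and +5.5 kcal/mol: this step lies at the upper edge of that span. A next step of this class computed alike: its barrier at B3LYP-D3(BJ)/def2-SVP plus the class's median, give or take 1.2 kcal/mol, is what to expect at B3LYP-D3(BJ)/def2-TZVP: it held in eight of ten or more of these steps. Tried on this step: 15.1 kcal/mol expected, 16.3 kcal/mol found at B3LYP-D3(BJ)/def2-TZVP: off by 1.2 kcal/mol, inside the allowance.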